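Exam question: follow the reaction `[CH:5]#[N+:2][CH2-:6].CC(C)O[C:3]1=[CH:9]CCC1>>CC(C)O[C@@:3]12CCC[C@@H:9]1[CH:5]=[N:2][CH2:6]2` along its path, and state where its transition state lies and in what order its bonds change.

As drawn, from left to right, this step is a 1,3-dipolar cycloaddition of a nitrile ylide to an alkene.

One partner is a chain of three heavy atoms, C5, N2 and C6. C5 carries one hydrogen and is triply bonded to N2. N2 stands in the middle of the chain, carries no hydrogen and bears the formal positive charge. C6 is a methylene end, singly bonded to N2, and bears the formal negative charge.

The other partner is a five-membered carbocycle with one double bond in the ring. That double bond joins C3 and C9. C3 carries the isopropoxy group through its oxygen, and C9 carries one hydrogen. The other three ring atoms are methylene groups.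

Comparing the two sides of the arrow, two bonds form: C5-C9 and C6-C3. C9-C3 drops to a single bond. On the right-hand side C5 is doubly bonded to N2 and keeps its hydrogen, and C3 keeps the isopropoxy group. C3, C9, C5, N2 and C6 make up a new ring, and this ring shares C3 and C9 with the old one. Both C3 and C9 are drawn there with a defined configuration. The right-hand side carries no formal charges, and it holds every atom of the two partners.

Two matters remain open: the place of the transition state and the timing of the two new bonds. Unless something else is named, barriers are counted from the complex of the two partners and given in electronic energy, in the gas phase, at B3LYP-D3(BJ)/def2-SVP. The bond orders are of Wiberg's kind, in the IAO basis.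

The atoms to watch along the path are the pairs C5 with C9 and C6 with C3. Once 24% of the stretch of the path in which the bonds change lies behind, the electronic energy at B3LYP-D3(BJ)/def2-SVP in the gas phase has come to 16.5 kcal/mol above the complex of the two partners; C5-C9 measures 2.45 Å (bond order 0.19), C6-C3 measures 2.47 Å (0.19).

Where does the transition state lie? The transition state comes at 31% of the stretch of the path in which the bonds change. Judged by how far the bond changes have come at the transition state, 27% on average (under 40% early, over 60% late), the transition state is early; the per cent of the stretch says where it lies on the way, which is another measure. For the height of this transition state the calculation gives a barrier of 17.2 kcal/mol above the complex of the two partners, in electronic energy at B3LYP-D3(BJ)/def2-SVP in the gas phase, and beside it stands a barrier of 18.8 kcal/mol above the complex of the two partners, in electronic energy at ωB97M-V/def2-TZVP//B3LYP-D3(BJ)/def2-SVP in the gas phase.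

Do C5-C9 and C6-C3 change together or one after the other? Along the path C6-C3 and C5-C9 change together. Each new bond can be placed on the stretch as well: C5-C9 reaches half of its change at 47% of the stretch of the path in which the bonds change, and C6-C3 reaches half of its change at 47% of that stretch.

The same pairs, C5 with C9 and C6 with C3, come back into view at a point past the transition state. Once 74% of the stretch of the path in which the bonds change lies behind, the electronic energy at B3LYP-D3(BJ)/def2-SVP in the gas phase has come to 15.6 kcal/mol below the complex of the two partners; C5-C9 measures 1.92 Å (bond order 0.81), C6-C3 measures 1.95 Å (0.77).

The point at 74% of that stretch is not the path's end: its energy stands 42.9 kcal/mol above the minimum at the product end of the path. The calculation finds a reaction energy of -58.5 kcal/mol between the minima at the two ends of the path, in electronic energy at B3LYP-D3(BJ)/def2-SVP in the gas phase. B3LYP-D3(BJ)/def2-SVP puts this step's reaction energy too high: on the same geometries ωB97M-V/def2-TZVP gives -67.2 kcal/mol.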